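`C=CC[N+:6](=[CH2:3])[O-:2].C/[CH:7]=[CH:9]/C(F)(F)F`

Let us put the bonds on the board before anything else. C3-C9 forms and O2-C7 forms; those are the two new bonds. We draw the two molecules side by side: `C=CC[N+:6](=[CH2:3])[O-:2]` and `C/[CH:7]=[CH:9]/C(F)(F)F`. In the one with the allyl group, N6 carries the positive formal charge, O2 the negative one, and C3 is the methylene end joined to N6 by a double bond. In the other, C7 bears the methyl group and C9 bears the trifluoromethyl group. As drawn, C3-N6 drops to a single bond, and C9-C7 drops to a single bond as well. What we end up with is `C=CC[N:6]1[CH2:3][C@@H:9](C(F)(F)F)[C@H:7](C)[O:2]1`, where O2, N6, C3, C9 and C7 are joined in a ring, so C3 sits next to the carbon with the trifluoromethyl group and O2 next to the carbon with the methyl group.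

At the saddle point the reacting atoms form a ring of five atoms, and its shape is endo. Endo and exo go by the alkene's methyl group here, and not by its trifluoromethyl group. The geometries we work with were optimised at B3LYP-D3(BJ)/def2-SVP in the gas phase.

Now the questions we leave open on the board. How high is the climb from the two free molecules to this saddle point? What does each other level say when it is applied to the same set of optimised structures? We fix our convention: barriers are counted from the separated molecules; unless something else is named they are given in electronic energy, in the gas phase, at B3LYP-D3(BJ)/def2-SVP.

For the climb, with the saddle point and the minima on both sides kept as optimised at B3LYP-D3(BJ)/def2-SVP, the barrier in electronic energy above the separated molecules in the gas phase comes to 6.0 kcal/mol at B3LYP-D3(BJ)/def2-SVP, 12.7 kcal/mol at M06-2X/def2-TZVP and 14.0 kcal/mol at ωB97X-D/def2-TZVP.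

Now we turn to the two single-point levels. We begin with this: in electronic energy in the gas phase, the change from B3LYP-D3(BJ)/def2-SVP to M06-2X/def2-TZVP//B3LYP-D3(BJ)/def2-SVP raises the barrier, counted from the separated molecules, by 6.8 kcal/mol. The energy of the whole step comes out there as a reaction energy of -35.1 kcal/mol in electronic energy between the separate, relaxed molecules of the two sides at M06-2X/def2-TZVP//B3LYP-D3(BJ)/def2-SVP in the gas phase. Then, in electronic energy in the gas phase, the change from B3LYP-D3(BJ)/def2-SVP to ωB97X-D/def2-TZVP//B3LYP-D3(BJ)/def2-SVP raises the barrier, counted from the separated molecules, by 8.0 kcal/mol. Here the step has a reaction energy of -33.1 kcal/mol in electronic energy between the separate, relaxed molecules of the two sides at ωB97X-D/def2-TZVP//B3LYP-D3(BJ)/def2-SVP in the gas phase. And what do the optimised structures give at their own level for the same quantity? We write down a reaction energy of -33.5 kcal/mol in electronic energy between the separate, relaxed molecules of the two sides at B3LYP-D3(BJ)/def2-SVP in the gas phase.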